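Notes to self, on this one saddle point. Start with the bridgeheads in the reaction as drawn: `Fc1cc(F)cc([C@:4]23O[C@H:3]([CH:5]=[CH:7]2)[C:1](C(F)(F)F)=[C:6]3C(F)(F)F)c1>>Fc1cc(F)cc(-[c:4]2o[cH:3][cH:5][cH:7]2)c1.FC(F)(F)[C:1]#[C:6]C(F)(F)F`. C4 carries the difluorophenyl ring, with a fluorine on each meta position, and C3 carries a hydrogen. One oxygen bridges C3 and C4. C1 sits on C3 and C6 sits on C4; each of these two carbons bears a trifluoromethyl group, and a double bond joins them. C5 sits on C3 and C7 sits on C4; each of these bears a hydrogen, and the other double bond joins them.

As drawn, from left to right, this step is a retro-Diels-Alder loss of an alkyne from a 7-oxanorbornadiene to a furan.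

Reading across the arrow, two bonds break: C4-C6 and C3-C1. C1-C6 is drawn double on the left and triple on the right, in the alkyne with a trifluoromethyl group on each end. C4-C7 gains double-bond character, C5-C3 rises to a double bond, and C7-C5 drops to a single bond. The five-membered ring of the oxygen, C3, C5, C7 and C4 stays whole and becomes the furan, with the difluorophenyl ring still on C4.

The saddle point and the minima on both sides were optimised at B3LYP-D3(BJ)/def2-SVP, and every other level here is a single point on those geometries. Open questions: how high is the barrier at the geometry's own level? What do the other levels give for this same saddle point? What reaction energy comes with each? How large is each shift against the geometry's own number?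

One convention to fix: what follows is electronic energy at B3LYP-D3(BJ)/def2-SVP in the gas phase wherever nothing else is named, with each barrier counted from the reactant at its lowest located minimum. Reaching the saddle point takes a barrier of 28.8 kcal/mol in electronic energy above the reactant at its lowest located minimum at B3LYP-D3(BJ)/def2-SVP in the gas phase. With the other basis set, on those same geometries, there is a barrier of 26.4 kcal/mol in electronic energy above the reactant at its lowest located minimum at B3LYP-D3(BJ)/def2-TZVP//B3LYP-D3(BJ)/def2-SVP in the gas phase. The next level, with the other functional name and the original basis set name, has a barrier of 34.5 kcal/mol in electronic energy above the reactant at its lowest located minimum at PBE0-D3(BJ)/def2-SVP//B3LYP-D3(BJ)/def2-SVP in the gas phase. The remaining level, with both names changed, has a barrier of 32.6 kcal/mol in electronic energy above the reactant at its lowest located minimum at PBE0-D3(BJ)/def2-TZVP//B3LYP-D3(BJ)/def2-SVP in the gas phase.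

Now the two sides of the arrow, the reactant against furan and alkyne. In the same order of levels, the calculation has a 19.6 kcal/mol reaction energy in electronic energy between the separate, relaxed molecules of the two sides at B3LYP-D3(BJ)/def2-SVP in the gas phase. Next comes a 12.6 kcal/mol reaction energy in electronic energy between the separate, relaxed molecules of the two sides at B3LYP-D3(BJ)/def2-TZVP//B3LYP-D3(BJ)/def2-SVP in the gas phase. The third single-level entry is a 28.0 kcal/mol reaction energy in electronic energy between the separate, relaxed molecules of the two sides at PBE0-D3(BJ)/def2-SVP//B3LYP-D3(BJ)/def2-SVP in the gas phase. The series closes with a 22.2 kcal/mol reaction energy in electronic energy between the separate, relaxed molecules of the two sides at PBE0-D3(BJ)/def2-TZVP//B3LYP-D3(BJ)/def2-SVP in the gas phase.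

Now the shifts of the barrier, again in that order. Beginning with the basis set, set against B3LYP-D3(BJ)/def2-SVP, B3LYP-D3(BJ)/def2-TZVP//B3LYP-D3(BJ)/def2-SVP lowers the barrier, counted from the reactant at its lowest located minimum, by 2.4 kcal/mol, both in electronic energy in the gas phase. For the next entry, set against B3LYP-D3(BJ)/def2-SVP, PBE0-D3(BJ)/def2-SVP//B3LYP-D3(BJ)/def2-SVP raises the barrier, counted from the reactant at its lowest located minimum, by 5.7 kcal/mol, both in electronic energy in the gas phase. And for the remaining one, set against B3LYP-D3(BJ)/def2-SVP, PBE0-D3(BJ)/def2-TZVP//B3LYP-D3(BJ)/def2-SVP raises the barrier, counted from the reactant at its lowest located minimum, by 3.8 kcal/mol, both in electronic energy in the gas phase.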